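`CC(=O)c1ccc([C:5]2=[C:4](C)[CH2:7][N:3]=[N:2][CH2:1]2)cc1`

A: C5 carries the para-substituted aryl ring with its acetyl group, C4 carries a methyl group, and C1 and C7 are methylenes bonded to the azo nitrogens N2 and N3. The ring in the drawing has six members. The step as drawn is `CC(=O)c1ccc([C:5]2=[C:4](C)[CH2:7][N:3]=[N:2][CH2:1]2)cc1>>CC(=O)c1ccc([C:5]([C:4](C)=[CH2:7])=[CH2:1])cc1.[N:3]#[N:2]`.

B: Which bonds change in that drawing?

A: C7-N3 and C1-N2 break. C7-C4 and C5-C1 rise to double bonds, C4-C5 drops to a single bond, and N2-N3 rises to a triple bond. The step drawn here, read from left to right, is a retro-Diels-Alder loss of dinitrogen from a 3,6-dihydropyridazine to a diene.

B: What should one expect from these structures?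

A: The forecaster reasoned that the electrons move in a cycle, so both carbon-nitrogen bonds should lengthen in one event. It expected a single transition state in place of a stepwise path through a diradical.

B: And the height of the barrier?

A: The forecaster reasoned that ordinary carbon-nitrogen single bonds break in this ring, and it judged the barrier to lie below that of a simple bond homolysis.

B: Where along the way should the saddle point sit?

A: The forecaster expected a strongly exothermic step from the loss of dinitrogen and the conjugation of the diene with the aryl ring. It concluded that the transition state should be central.

B: Would the two ends of the ring behave alike?

A: The forecaster reasoned that the aryl group should spread developing electron density on the C1 side better than the methyl group on the C7 side, but this was mistaken: the aryl group sits on C5, the middle carbon of the allyl unit left as C1-N2 breaks, so a charge or radical at C1 cannot spread into it. From its mistaken premise the forecaster expected C1-N2 to change before C7-N3, with the second bond close behind in the same stage.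

B: Then to the calculation. On what terms do we read it?

A: For the path, what follows is electronic energy at B3LYP-D3(BJ)/def2-SVP in the gas phase wherever nothing else is named, with each barrier counted from the minimum at the reactant end of the path. By bond order is meant the Wiberg bond order in the IAO basis.

B: Where does the transition state lie?

A: The transition state lies at 29% of the stretch of the path in which the bonds change. The blind forecast that the transition state would be central holds: judged by how far the bond changes have come, the transition state is central.

B: What do C7-N3 and C1-N2 look like there?

A: For these two bonds, at 29% of the stretch of the path in which the bonds change the electronic energy at B3LYP-D3(BJ)/def2-SVP in the gas phase is 11.6 kcal/mol above the minimum at the reactant end of the path, with C7-N3 at 1.90 Å (bond order 0.54), C1-N2 at 1.79 Å (0.61).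

B: How high is the climb?

A: The climb comes out as a barrier in electronic energy above the minimum at the reactant end of the path at B3LYP-D3(BJ)/def2-SVP in the gas phase that comes to 11.6 kcal/mol. Beside it stands a barrier in electronic energy above the minimum at the reactant end of the path at ωB97M-V/def2-TZVP//B3LYP-D3(BJ)/def2-SVP in the gas phase that comes to 14.6 kcal/mol. On the height, the blind forecast of 32.0 kcal/mol for the barrier in electronic energy above the minimum at the reactant end of the path at B3LYP-D3(BJ)/def2-SVP in the gas phase lies 20.4 kcal/mol over the calculated value.

B: What shape does the path have from end to end?

A: The blind forecast that the path would run in one stage holds: the path has a single stage.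

B: In what sequence do the two carbon-nitrogen bonds change?

A: C7-N3 is half changed at 34% of the stretch of the path in which the bonds change, and C1-N2 is half changed at 37% of that stretch. The blind forecast that C1-N2 would change before C7-N3 along the path has the numbers leaning against it: they put C7-N3 ahead, though not by enough on every measure for a firm call.

B: And C7-N3 and C1-N2 further along the path?

A: For C7-N3 and C1-N2, at 96% of the stretch of the path in which the bonds change the electronic energy at B3LYP-D3(BJ)/def2-SVP in the gas phase is 17.8 kcal/mol below the minimum at the reactant end of the path, with C7-N3 at 2.53 Å (bond order 0.06), C1-N2 at 2.49 Å (0.06). The point at 96% of that stretch is not the path's end: its energy stands 12.5 kcal/mol above the minimum at the product end of the path. The calculation gives a -30.3 kcal/mol reaction energy in electronic energy between the minima at the two ends of the path at B3LYP-D3(BJ)/def2-SVP in the gas phase. B3LYP-D3(BJ)/def2-SVP puts this step's reaction energy too high: on the same geometries ωB97M-V/def2-TZVP gives -35.5 kcal/mol.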